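`C[C:2](C)=[NH+:3][C-:8](C)N.C[CH3:9]`

Two methyl groups sit on C2, and a methyl group and an amino group sit on C8, in the reaction `C[C:2](C)=[NH+:3][C-:8](C)N.C[CH3:9]>>C[CH:2](C)[NH:3][C:8](C)(N)[CH2:9]C`. In this step, as in every member of its class, a carbon-carbon bond forms, a carbon-hydrogen bond forms, a carbon-hydrogen bond breaks and a carbon-nitrogen double bond becomes a single bond; the members are steps that start from two molecules, all from a public data set and recomputed here. Membership goes by the changing bonds and by which of them share an atom, not by what else the molecules bear; the largest member has 10 non-hydrogen atoms. The molecule `C[C:2](C)=[NH+:3][C-:8](C)N` has C2, N3 and C8 in a chain, with a double bond from C2 to N3 and a single bond from N3 to C8. N3 bears one hydrogen and a formal positive charge, C8 bears a formal negative charge, and the molecule as a whole carries no net charge. The other molecule, `C[CH3:9]`, is ethane: C9 bears a methyl group and three hydrogens, one of them H9. The C9-H9 bond breaks, and H9 ends on C2, where the C2-H9 bond forms. C9 attaches to C8 through the new C8-C9 bond, and C2-N3 drops to a single bond. At the saddle point the reacting atoms form a ring of five atoms: C2, N3, C8, C9 and H9. The product `C[CH2:9][C:8](C)(N)[NH:3][CH:2](C)C` carries no formal charges: C2 now bears the former H9, and C8 now bears an ethyl group beside its methyl and amino groups. Geometries from B3LYP-D3(BJ)/def2-SVP; on them electronic energies in the gas phase, barriers from the separated molecules. 26.6 kcal/mol at B3LYP-D3(BJ)/def2-SVP, 26.9 kcal/mol at ωB97M-V/def2-TZVP: this step's barrier moves by +0.3 kcal/mol between the two. That move has a median of +3.1 kcal/mol in its class (78 steps computed alike) and runs from +1.0 kcal/mol to +6.3 kcal/mol in eight of ten: this step lies under the lower end of that span. A median move of +3.1 kcal/mol is less than the scatter around it: the allowance counts for more than the median; the barrier at ωB97M-V/def2-TZVP of a next step computed alike is estimated by its barrier at B3LYP-D3(BJ)/def2-SVP with the class's median added, give or take 3.2 kcal/mol: the sum lay that near in eight of ten or more of the steps counted. This step's own barriers, 26.6 kcal/mol at B3LYP-D3(BJ)/def2-SVP and 26.9 kcal/mol at ωB97M-V/def2-TZVP, differ by 0.3 kcal/mol; adding the median gives 29.7 kcal/mol and leaves 2.8 kcal/mol: within the allowance; for this one step adding the median widens the miss; that allowance is the span's longer side from the median: a step can lie beyond the end nearer the median and within the allowance. This step belongs to the 78 steps counted.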